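What could the forecaster see, and what could it not? It had the structures and the bonds that change in `[CH:3]#[N+:5][S-:4].CO/[CH:6]=[CH:2]/C=O>>CO[C@H:6]1[S:4][N:5]=[CH:3][C@@H:2]1C=O`, together with the level and the medium, and it had no number of the calculation. As drawn, from left to right, this step is a 1,3-dipolar cycloaddition of a nitrile sulfide to an alkene. Partner A is `[CH:3]#[N+:5][S-:4]`, which bears C3, S4 and N5, and partner B is `CO/[CH:6]=[CH:2]/C=O`, which bears C2 and C6. As drawn, a methoxy group stands on C6 and an aldehyde group stands on C2. Two bonds form, C3-C2 and S4-C6, and C2-C6 drops to a single bond while C3-N5 drops to a double bond.

The forecaster reasoned that the methoxy group should push electrons into the alkene and that the aldehyde should pull them out. It expected C6 to carry the largest vacant-orbital coefficient and C2 the larger filled-orbital coefficient. The forecaster thought that the soft sulfur end should attack C6 and that C3 should pair with C2. It expected a slight lead for the sulfur attack. It reasoned that a carbon-sulfur bond should be longer by nature than a carbon-carbon bond, so it expected the two contacts to end up close in length. The forecaster judged nitrile sulfides to be high-energy, reactive dipoles with small frontier-orbital gaps to electron-poor alkenes. It concluded that the barrier should be low, and it guessed a single figure for it. The forecaster expected a strongly exothermic step, so it argued that the transition state should come early, with both forming bonds still long.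

What has to be known? The shape of the path comes before anything else. The path runs in one stage, and its transition state has a single imaginary frequency of 344i cm-1. How long are the forming bonds at that point? The optimised structure has a C3-C2 distance of 2.20 Å at the transition state. The forecast of 2.40 Å for C3-C2 was 0.20 Å too long. The sulfur contact stands at an S4-C6 distance of 2.85 Å. The forecast of 2.35 Å for S4-C6 was 0.50 Å too short. Where do these bonds finish? The path ends with a C3-C2 distance of 1.52 Å at the product end of the path and an S4-C6 distance of 1.88 Å.

What does it cost to reach that structure? Energies are given in electronic energy at ωB97M-V/def2-TZVP//B3LYP-D3(BJ)/def2-SVP in the gas phase, unless something else is named, and a barrier is counted from the separated molecules. The bill has two sides, and the first is the deformation of each molecule: the electronic distortion energy of partner A at B3LYP-D3(BJ)/def2-SVP in the gas phase, 14.0 kcal/mol, is larger than that of partner B, 6.8 kcal/mol. Against this stands an electronic interaction energy of -16.5 kcal/mol between the two distorted partners at the transition state at B3LYP-D3(BJ)/def2-SVP in the gas phase. A first figure for the climb is a barrier of 4.4 kcal/mol in electronic energy above the separated molecules at B3LYP-D3(BJ)/def2-SVP in the gas phase. The figure at the home convention is a barrier of 9.9 kcal/mol in electronic energy above the separated molecules at ωB97M-V/def2-TZVP//B3LYP-D3(BJ)/def2-SVP in the gas phase. The blind forecast of 9.0 kcal/mol for the barrier in electronic energy above the separated molecules at ωB97M-V/def2-TZVP//B3LYP-D3(BJ)/def2-SVP in the gas phase was 0.9 kcal/mol too low, which counts as a hit. The step as a whole comes with a -43.6 kcal/mol reaction energy in electronic energy between the separate, relaxed molecules of the two sides at ωB97M-V/def2-TZVP//B3LYP-D3(BJ)/def2-SVP in the gas phase.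

Which way do electrons go between the partners? The orbitals speak first: the gap from the HOMO of partner A to the LUMO of partner B at B3LYP-D3(BJ)/def2-SVP, 4.8 eV, is smaller than the gap from the HOMO of partner B to the LUMO of partner A at B3LYP-D3(BJ)/def2-SVP, 6.0 eV. For the charges and the bonds, one convention is needed: the bond orders are of Wiberg's kind, in the IAO basis and the charges are IAO charges, at B3LYP-D3(BJ)/def2-SVP. In the calculation, partner A has taken up 0.05 e of charge at the transition state.

What do the bonds themselves say? The transition state carries a C3-C2 bond order of 0.30 at the transition state and an S4-C6 bond order of 0.24. Beside them stand a C3-N5 bond order of 2.24 and a C2-C6 bond order of 1.43. How much of the change is that? C3-C2 has made 30% of its change in bond order, and S4-C6 has made 25% of its change in bond order. The forecast of a slight lead for the sulfur attack does not hold: on these figures C3-C2 is slightly ahead. The two forming bonds have made 28% of their change in bond order on average. The blind forecast that the transition state would be early holds: this is an early transition state.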